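Study notes, starting with the groups at the reacting atoms, straight off the drawing: `Cl[C:1]1=[CH:2]C[CH:4]=[CH:7]1.CC1(C)CC(C)(C)[C:3]1=[S:9]>>CC1(C)CC(C)(C)[C:3]12[C@H:2]1C[C@H:4]([CH:7]=[C:1]1Cl)[S:9]2`. The step drawn here, read from left to right, is a hetero-Diels-Alder reaction of a diene with a thiocarbonyl compound.

The diene is `Cl[C:1]1=[CH:2]C[CH:4]=[CH:7]1`, a chlorocyclopentadiene: a five-membered carbon ring with one methylene group. Its two double bonds are C2-C1 and C7-C4, and C1-C7 is the single bond joining them. The diene ends are C2 and C4, each with one hydrogen, and the ring methylene links these two ends directly. The chlorine stands on C1, an inner carbon of the diene, so it is on neither end; C7, the other inner carbon, carries a hydrogen.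

The partner is `CC1(C)CC(C)(C)[C:3]1=[S:9]`, a four-membered carbon ring with a thiocarbonyl group. C3 has a ring carbon on each side, each of those carries two methyl groups, and a methylene group closes the ring between them. S9 is terminal and has no other substituent.

The product side is one molecule, `CC1(C)CC(C)(C)[C:3]12[S:9][C@H:4]1[CH:7]=[C:1](Cl)[C@@H:2]2C1`, holding every atom of both partners. Two bonds form: C2-C3 and C4-S9. The new six-membered ring runs C1, C2, C3, S9, C4, C7, and the old ring methylene is now a one-carbon bridge between C2 and C4. C3 belongs to this new ring and to the four-membered ring, and has four single bonds. S9 now has two carbon neighbours, C3 and C4. No bond breaks outright. C3-S9 drops to a single bond, C2-C1 and C7-C4 each drop to a single bond, and C1-C7 rises to a double bond.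

The two levels differ in how the energy is computed, not in the structures: the geometries are those of B3LYP-D3(BJ)/def2-SVP; by reaction energy is meant the difference between the separate, relaxed molecules of the two sides; all energies are electronic energies in the gas phase. For this step the calculation gives a reaction energy of -7.2 kcal/mol at B3LYP/def2-SVP and of -21.9 kcal/mol at B3LYP-D3(BJ)/def2-SVP, a shift of -14.7 kcal/mol. Over 160 counted steps of this class, the median shift is -11.5 kcal/mol and eight of ten fall between -14.2 kcal/mol and -7.9 kcal/mol; this step, one of those counted, lies under that span. Given a further step of the class, the estimate of the reaction energy at B3LYP-D3(BJ)/def2-SVP is the value at B3LYP/def2-SVP less 11.5 kcal/mol, give or take 3.6 kcal/mol, that span's farthest reach from its median; such a margin covers the move from one level to the other and says nothing of the error left at the second. On this step: -7.2 kcal/mol less 11.5 kcal/mol gives -18.7 kcal/mol; the calculation at B3LYP-D3(BJ)/def2-SVP has -21.9 kcal/mol; the two values lie 3.2 kcal/mol apart, inside the margin; if the 11.5 kcal/mol is left out, the gap comes to 14.7 kcal/mol; since the margin is the span's longer side, a step beyond the end nearer the median can still lie inside it.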